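The forecaster could see the two reactants, `C[CH:5]=O` and `NN[CH:4]=[O:7]`, the product `C[C:5](=O)[CH:4](NN)[OH:7]`, and the bonds that change. It could see no geometry of the saddle point and no energy.

The drawn structures fix the bookkeeping. C5 is the carbonyl carbon of the aldehyde and bears H5. C4 is the formyl carbon of the second reactant, bonded to O7 and to the hydrazine nitrogen. Between reactants and product, C5-H5 breaks. H5-O7 forms. C5-C4 forms. C4-O7 drops to a single bond. The four atoms C5, H5, O7 and C4 make up a ring of four at the transition state.

The forecaster reasoned, mistakenly, that neither reactant offers an acidic or basic site to hand the hydrogen on; the second reactant in fact has a weakly basic terminal amino group and a weakly acidic amide N-H. It expected the hydrogen to be caught between carbon and oxygen inside a cramped four-centre arrangement, and it expected this to be costly. The forecaster thought that the methyl group on C5 would help only weakly. The forecaster argued that the hydrazino group on C4 would make the formyl carbon a poorer partner for the new carbon-carbon bond. From these points a high barrier was expected. The carbon-hydrogen bond should be stretched past its normal length, with the hydrogen transfer roughly at its middle. The carbon-carbon contact was expected to be still long. The forecaster concluded that the transition state would be central.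

Now the calculation, geometry before energy. At the saddle point the ring shows 2.53 Å for C5-C4 and 1.07 Å for H5-O7 and 1.78 Å for C5-H5 at the transition state. For what follows, the bond orders are of Wiberg's kind, in the IAO basis and the charges are IAO charges, at B3LYP-D3(BJ)/def2-SVP on the data set's geometries. In these terms the calculation gives C5-C4 with a bond order of 0.15 at the transition state, H5-O7 with a bond order of 0.55 and C5-H5 with a bond order of 0.24. The fourth bond of the ring appears as C4-O7 with a bond order of 1.19. On how far each bond has changed: C5-C4 has made 17% of its change in bond order, and H5-O7 has made 64% of its change in bond order. For the breaking bond, C5-H5 has made 73% of its change in bond order. The carbon-carbon bond can be set against each of the other two: at the transition state, C5-C4 is less advanced than H5-O7, and at the transition state, C5-C4 is less advanced than C5-H5. Over the ring, on average the three forming and breaking bonds stand at 51% of their change in bond order at the transition state, and the calculation gives a synchronicity of 0.66 at the transition state. The hydrogen carries a charge of 0.32 e on H5 at the transition state, between a charge of -0.02 e on C5 and a charge of -0.51 e on O7.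

The question of height needs a convention: energies are given in electronic energy at B3LYP-D3/TZVP in the gas phase, unless something else is named, and a barrier is counted from the separate reactants, each as the data set optimised it on its own. The energies are the RGD1 data set's own, at B3LYP-D3/TZVP; the set assigned the saddle point to this reaction with a trained classifier and reports no path followed from it at a DFT level; bond orders and charges are ours, at B3LYP-D3(BJ)/def2-SVP on the data set's geometries. The calculation gives a barrier of 69.3 kcal/mol in electronic energy at B3LYP-D3/TZVP in the gas phase (above the separate reactants, each as the data set optimised it on its own). Between the two sides it gives a reaction energy of -1.2 kcal/mol in electronic energy at B3LYP-D3/TZVP in the gas phase (between the molecules of the two sides, each as the data set optimised it on its own). For the back reaction it gives a 70.5 kcal/mol reverse barrier in electronic energy at B3LYP-D3/TZVP in the gas phase (above the product as the data set optimised it on its own).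

The verdicts come item by item. On the barrier: the blind forecast of 47.0 kcal/mol for the barrier in electronic energy at B3LYP-D3/TZVP in the gas phase (above the separate reactants, each as the data set optimised it on its own) was 22.3 kcal/mol too low. On the new carbon-carbon bond: the blind forecast of 2.05 Å for C5-C4 at the transition state was 0.48 Å too short. On the breaking carbon-hydrogen bond: the forecast of 1.35 Å for C5-H5 was 0.43 Å too short. On the position of the saddle point: the blind forecast that the transition state would be central holds: the transition state is central.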